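`C[C@@H](C1CCC1)[CH:6]=[O+:7][BH-:8](C)C`

Two methyl groups and the hydrogen H8 sit on B8, and C6 carries one further hydrogen and a stereogenic carbon in the reaction as drawn, `C[C@@H](C1CCC1)[CH:6]=[O+:7][BH-:8](C)C>>C[C@@H](C1CCC1)[CH2:6][O:7][B:8](C)C`. The step drawn here, read from left to right, is a hydride shift from boron to carbon in the Lewis adduct of a borane and a carbonyl compound. The reactant is an aldehyde whose oxygen, O7, is bound to B8 of a dimethylborane unit. O7 bears a formal positive charge and B8 a formal negative charge, and a double bond joins O7 to C6. The stereogenic carbon next to C6 holds a methyl group, a hydrogen and a cyclobutyl ring of four carbons. The H8-C6 bond forms and the B8-H8 bond breaks, with H8 passing from B8 to C6. The C6-O7 bond drops to a single bond. The product is a neutral alkoxydimethylborane, in which B8 has three bonds, O7 has two single bonds and C6 is a methylene carbon. One level serves throughout, B3LYP-D3(BJ)/def2-SVP, and the energies are electronic; no structure was relaxed in a solvent model: each such model acts on the gas-phase geometries as they are; a barrier is counted from the reactant at its lowest located minimum. For this step a barrier of 11.7 kcal/mol in the gas phase stands beside one of 13.4 kcal/mol in a conductor-like polarizable continuum model of toluene: a change of +1.7 kcal/mol. Taking the 257 counted steps of the class together, the shifts centre on a median of +1.5 kcal/mol, with eight of ten inside +1.1 kcal/mol to +1.9 kcal/mol; this step is one of the counted; it lies within that span. For a further step that belongs to this class, to get the barrier in the conductor-like model of toluene, add 1.5 kcal/mol to the one in the gas phase; the margin on that is 0.4 kcal/mol (so far does the span reach from its median); that margin is on the change of medium alone. Taking this step as the case, 11.7 kcal/mol plus 1.5 kcal/mol is 13.2 kcal/mol; the calculation in the conductor-like model of toluene gives 13.4 kcal/mol, a distance of 0.2 kcal/mol, inside the margin; the barrier in the gas phase, left as it is, lies 1.7 kcal/mol from the value computed in the conductor-like model of toluene.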